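`COCC(=O)[N:6]=[S@:2](C)[CH2:9][CH:5]=[C:3](C)C`

The bond to be made, C3-N6, and the bond to be broken, C9-S2, stand in the reaction `COCC(=O)[N:6]=[S@:2](C)[CH2:9][CH:5]=[C:3](C)C>>COCC(=O)[N:6]([S:2]C)[C:3](C)(C)[CH:5]=[CH2:9]`. The step drawn here, read from left to right, is a [2,3] rearrangement of an allyl sulfilimine to an N-allyl sulfenamide. In the reactant, S2 carries a methyl group, the methylene carbon C9 and a double bond to N6, and it is a stereocentre as drawn. N6 bears a methoxyacetyl group through the carbonyl carbon. From C9 the chain runs to C5, a carbon with one hydrogen, and C5 is doubly bonded to C3, which bears two methyl groups. C3 stands three bonds from S2 along this chain. The new bond C3-N6 joins the nitrogen to this carbon, while C9-S2 breaks at the other end of the chain. C5-C9 rises to a double bond, and C3-C5 and S2-N6 each drop to a single bond. In the product, N6 bears the acyl group, S2 and C3; S2 bears only the methyl group and N6, and C3 is a quaternary carbon carrying two methyl groups, N6 and a vinyl group. On geometries from B3LYP-D3(BJ)/def2-SVP throughout: electronic energies in the gas phase, with barriers from the reactant at its lowest located minimum. From B3LYP-D3(BJ)/def2-SVP to B3LYP-D3(BJ)/def2-TZVP this step's barrier goes from 15.5 kcal/mol to 18.7 kcal/mol: by +3.2 kcal/mol. Computed alike, 70 steps of its class show a median move of +3.6 kcal/mol; eight of ten are found in the span from +2.7 kcal/mol to +4.5 kcal/mol: this step lies inside that span. The barrier at B3LYP-D3(BJ)/def2-TZVP of a next step computed alike is estimated by its barrier at B3LYP-D3(BJ)/def2-SVP with the class's median added, give or take 0.9 kcal/mol: of the steps counted, eight of ten or more bear that out. With nothing added this step's barriers at B3LYP-D3(BJ)/def2-SVP and at B3LYP-D3(BJ)/def2-TZVP lie 3.2 kcal/mol apart; adding the median gives 19.1 kcal/mol and leaves 0.4 kcal/mol: within the allowance. This step belongs to the 70 steps counted. B3LYP-D3(BJ)/def2-TZVP puts this step's barrier too low: on the same geometries ωB97M-V/def2-TZVP gives 25.7 kcal/mol.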